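`O=[N+]([O-])c1ccc([C:1]#[N+:6][CH2-:8])cc1.COC[C:3]#[CH:7]`

Notes on one series, for when I come back to this later. The position that varies is the group on C3, and four groups are tried there: methoxymethyl, 2-thienyl, ethyl and cyclopropyl. C3 is the inner carbon of a terminal triple bond, and the four partners, in that order of names, are `C#CCOC`, `C#Cc1cccs1`, `C#CCC` and `C#CC1CC1`. The other reactant stays the same in every member: `O=[N+]([O-])c1ccc([C:1]#[N+:6][CH2-:8])cc1`. Reading it off: a benzene ring with a nitro group para to C1, C1 triple-bonded to N6, N6 with the plus charge, and C8 a methylene end with the minus charge.

The methoxymethyl case as drawn: `O=[N+]([O-])c1ccc([C:1]#[N+:6][CH2-:8])cc1.COC[C:3]#[CH:7]>>COC[C:3]1=[CH:7][CH2:8][N:6]=[C:1]1c1ccc([N+](=O)[O-])cc1`.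

What all four share: two bonds form, C1-C3 and C8-C7, and no bond breaks. C1 and C8 are the two ends of the three-atom unit C1, N6, C8, and each end reaches one carbon of the triple bond, so a ring closes. Every product has a five-membered ring, running C1, N6, C8, C7, C3, with a double bond drawn between C1 and N6 and another between C3 and C7. C7 keeps its hydrogen in all four. C1 keeps the nitrophenyl ring, and C3 keeps the group that varies, so in each product those two substituents stand on neighbouring ring atoms.

The varied group therefore sits directly on a reacting atom, the one that bonds to C1. What differs, as drawn, is the atom attached to C3 and what lies behind it. Methoxymethyl and ethyl both reach C3 through a methylene carbon in an open chain; behind that carbon stands an oxygen in methoxymethyl and a methyl carbon in ethyl. Cyclopropyl and 2-thienyl both reach C3 through a ring carbon: a three-membered carbon ring in cyclopropyl, a five-membered ring with sulfur next to the attachment carbon in 2-thienyl. A second grouping cuts across the first: methoxymethyl and 2-thienyl each carry a heteroatom, while ethyl and cyclopropyl hold only carbon and hydrogen.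

Open questions. How high is the barrier in each member, and which members stand close together? Which other quantity changes from member to member along with it: the reaction energy, the length of a new bond, a charge? Do the two new bonds come on evenly in all four?

Energies now. Unless the sentence names something else, read every energy as electronic energy at ωB97M-V/def2-TZVP on geometries from B3LYP-D3(BJ)/def2-SVP in the gas phase and every barrier as measured from the separated molecules.

The two groups with a heteroatom come first, and in the calculation the barrier in electronic energy above the separated molecules at ωB97M-V/def2-TZVP//B3LYP-D3(BJ)/def2-SVP in the gas phase for the methoxymethyl member, 4.9 kcal/mol, is lower than that for the 2-thienyl member, 9.4 kcal/mol. For the two groups of carbon and hydrogen alone, the computed result is that the barrier in electronic energy above the separated molecules at ωB97M-V/def2-TZVP//B3LYP-D3(BJ)/def2-SVP in the gas phase for the ethyl member, 8.5 kcal/mol, and that for the cyclopropyl member, 8.1 kcal/mol, are about the same. Across the four, the barriers cover a range of 4.5 kcal/mol between the lowest and the highest value of the barrier in electronic energy above the separated molecules at ωB97M-V/def2-TZVP//B3LYP-D3(BJ)/def2-SVP in the gas phase in the series.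

What about the reaction energy of each member? In the calculation, in rising order of the reaction energy in electronic energy between the separate, relaxed molecules of the two sides at ωB97M-V/def2-TZVP//B3LYP-D3(BJ)/def2-SVP in the gas phase: the methoxymethyl member, -98.7 kcal/mol; the 2-thienyl member, -96.9 kcal/mol, and the cyclopropyl member, -96.7 kcal/mol, about the same; the ethyl member, -95.4 kcal/mol.

On to the saddle point itself. A note to self on terms: by bond order is meant the Wiberg bond order in the IAO basis, by charge the IAO charge, at B3LYP-D3(BJ)/def2-SVP. Where on the path does the saddle point sit? The transition state is early in all four members.

How far has each new bond come in each member? At the transition state of the 2-thienyl member, C1-C3 is less advanced than C8-C7. With the two chain groups, at the transition state of the methoxymethyl member, C8-C7 and C1-C3 are about equally far along, and at the transition state of the ethyl member, C8-C7 and C1-C3 are about equally far along. Next comes the other ring group: at the transition state of the cyclopropyl member, C8-C7 and C1-C3 are about equally far along.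

Actual distances next, with C1-C3, the bond made at the carbon that bears the group. In rising order of the length of C1-C3 at the transition state: the ethyl member, 2.42 Å, and the cyclopropyl member, 2.43 Å, about the same; the methoxymethyl member, 2.51 Å; the 2-thienyl member, 2.79 Å. Does the C1-C3 distance at the transition state go along with the barrier? Among the four members, in two of the four pairs that differ in both, the lower barrier in electronic energy above the separated molecules at ωB97M-V/def2-TZVP//B3LYP-D3(BJ)/def2-SVP in the gas phase goes with the shorter C1-C3 distance at the transition state, in the other two with the longer: the two do not go one way together.

Now C8-C7, the bond at the end of the triple bond that carries hydrogen. In rising order of the length of C8-C7 at the transition state: the 2-thienyl member, 2.28 Å; the methoxymethyl member, 2.45 Å, and the cyclopropyl member, 2.46 Å, and the ethyl member, 2.46 Å, about the same.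

Charges remain. C7 is the carbon that bonds to C8. In rising order of the charge on C7 at the transition state: the cyclopropyl member, -0.27 e, and the ethyl member, -0.27 e, and the methoxymethyl member, -0.25 e, about the same; the 2-thienyl member, -0.22 e. C1 is the carbon that bonds to C3, and it bears the nitrophenyl ring. In rising order of the charge on C1 at the transition state: the methoxymethyl member, 0.04 e; the cyclopropyl member, 0.07 e, and the ethyl member, 0.07 e, about the same; the 2-thienyl member, 0.14 e. Does the charge on C1 go along with the barrier here? Among the four members, in every pair that differs in both, the lower barrier in electronic energy above the separated molecules at ωB97M-V/def2-TZVP//B3LYP-D3(BJ)/def2-SVP in the gas phase goes with the less positive charge on C1 at the transition state.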